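In the azide `C[N:8]=[N+:5]=[N-:7]` a methyl group sits on N8, the terminal N7 carries no substituent, and N5 stands between them. In the alkyne `C1COC(C[C:9]#[CH:2])O1` the terminal carbon C2 bears a hydrogen. The inner carbon C9 bears a methylene group, and that methylene links it to a five-membered ring holding two oxygen atoms. Each end of the azide can therefore meet either end of the alkyne.

Two bonds form on either path, and only their pairing differs. The substituted carbon at terminal nitrogen path, drawn as `C[N:8]=[N+:5]=[N-:7].C1COC(C[C:9]#[CH:2])O1>>C[n:8]1[n:5][n:7][c:9](CC2OCCO2)[cH:2]1`, forms N8-C2 and N7-C9 and ends at `Cn1cc(CC2OCCO2)nn1`. The substituted carbon at substituted nitrogen path, drawn as `C[N:8]=[N+:5]=[N-:7].C1COC(C[C:9]#[CH:2])O1>>C[n:8]1[n:5][n:7][cH:2][c:9]1CC1OCCO1`, forms N8-C9 and N7-C2 and ends at `C[n:8]1[n:5][n:7][cH:2][c:9]1CC1OCCO1`. Both products hold a five-membered ring of three nitrogen atoms and two carbon atoms. In the latter product N8 and C9 are ring neighbours, each with its group, while in the former N8 neighbours C2, which carries only hydrogen.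

From the structures one would expect the two partners to be poorly matched in either direction. The forecaster reasoned that the alkyne would be only mildly polarized and that orbital matching would give no strong push toward either product. The forecaster thought that forming N8-C9 would bring the methyl group and the branch on C9 onto adjacent ring positions, and it pictured the azide end bending toward the substituted alkyne carbon. Forming N7-C9 would keep the substituent away from the methylated nitrogen and would pair C9 with the bare N7. The forecaster expected that the substituted carbon at terminal nitrogen path would have the lower barrier. The forecaster judged that the size of that gap would hang on the two groups, and it thought both small and flexible.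

Energies are given in electronic energy at ωB97M-V/def2-TZVP//B3LYP-D3(BJ)/def2-SVP in the gas phase and a barrier is counted from the separated molecules, unless something else is named. The blind forecast that the substituted carbon at terminal nitrogen path would have the lower barrier does not hold: the barrier in electronic energy above the separated molecules at ωB97M-V/def2-TZVP//B3LYP-D3(BJ)/def2-SVP in the gas phase on the substituted carbon at substituted nitrogen path, 19.1 kcal/mol, is lower than that on the substituted carbon at terminal nitrogen path, 20.3 kcal/mol. On the size of the separation, the blind forecast of 1.5 kcal/mol for the gap by which the substituted carbon at terminal nitrogen path would lie below the other, both barriers taken in electronic energy above the separated molecules at ωB97M-V/def2-TZVP//B3LYP-D3(BJ)/def2-SVP in the gas phase, came out 2.7 kcal/mol too large.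

The geometries at the two saddle points come next, and in each of them the reacting atoms form a ring of five atoms. In the pairing of N8 with C2, N8-C2 at the transition state of the substituted carbon at terminal nitrogen path, 2.19 Å, and N7-C9, 2.20 Å, are about the same. In the pairing of N8 with C9, N7-C2 at the transition state of the substituted carbon at substituted nitrogen path, 2.14 Å, is shorter than N8-C9, 2.24 Å. Progress along the forming bonds is the next question, and the bond orders are of Wiberg's kind, in the IAO basis, at B3LYP-D3(BJ)/def2-SVP. On this measure, at the transition state of the substituted carbon at terminal nitrogen path, N8-C2 and N7-C9 are about equally far along.

With both structures described, the energies can be placed beside them. The substituted carbon at substituted nitrogen path is favoured over the substituted carbon at terminal nitrogen path, of the paths computed. In the calculation, the barrier in electronic energy above the separated molecules at ωB97M-V/def2-TZVP//B3LYP-D3(BJ)/def2-SVP in the gas phase of the substituted carbon at substituted nitrogen path lies 1.2 kcal/mol below that of the substituted carbon at terminal nitrogen path.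

What sets the two transition states apart can be taken one question at a time. Where on the path do they stand? The transition state is early in both paths, and the mean share of their change in bond order that the two forming bonds have made at the transition state of the substituted carbon at terminal nitrogen path, 22%, and that at the transition state of the substituted carbon at substituted nitrogen path, 21%, are about the same. The balance between the two forming bonds is a separate matter: the synchronicity at the transition state of the substituted carbon at substituted nitrogen path, 0.92, is smaller than that at the transition state of the substituted carbon at terminal nitrogen path, 0.98. Turning to the two products, the reaction energy in electronic energy between the separate, relaxed molecules of the two sides at ωB97M-V/def2-TZVP//B3LYP-D3(BJ)/def2-SVP in the gas phase on the substituted carbon at terminal nitrogen path, -76.7 kcal/mol, is higher than that on the substituted carbon at substituted nitrogen path, -78.4 kcal/mol. Read with the energies of the geometry optimisation, the barrier in electronic energy above the separated molecules at B3LYP-D3(BJ)/def2-SVP in the gas phase on the substituted carbon at substituted nitrogen path, 12.0 kcal/mol, is lower than that on the substituted carbon at terminal nitrogen path, 15.0 kcal/mol.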